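The question is which bonds change in the reaction `C[CH:1]=[C:6]=O.COc1ccccc1[CH:5]=[O:3]>>COc1ccccc1[C@@H:5]1[C@@H:1](C)[C:6](=O)[O:3]1` and how high the barrier of this step is.

C1-C5 forms and C6-O3 forms, and these are the two new bonds. No bond breaks; C1-C6 drops to a single bond, and C5-O3 drops to a single bond.

One reactant is the ketene `C[CH:1]=[C:6]=O`. Its C1 carries a hydrogen and the methyl group, and its C6 is the central carbon, doubly bonded to C1 on one side and to an unlabelled oxygen on the other. The other reactant is the aldehyde `COc1ccccc1[CH:5]=[O:3]`. Its C5 is the aldehyde carbon, bonded to a hydrogen and to the aryl ring, and O3 is the aldehyde oxygen. The methoxy group stands on the ring carbon next to the one that bears C5. No bond of the methoxy group or of the aryl ring changes in this step. Both reactants are drawn neutral, and so is the product.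

Every atom of the two reactants reappears in the product `COc1ccccc1[C@@H:5]1[C@@H:1](C)[C:6](=O)[O:3]1`. Nothing is expelled. The drawn product contains a four-membered ring of three carbons and one oxygen. Walking round that ring, C5 is bonded to C1, C1 to C6, C6 to O3 and O3 back to C5. The ring is a lactone: C6 stays a carbonyl carbon, with its double bond to the unlabelled oxygen intact, and O3 is now the ring oxygen of the ester linkage. C5 has the hydrogen, the aryl ring, C1 and O3 as its four neighbours, and C1 has the hydrogen, the methyl group, C5 and C6. Both C1 and C5 are stereocentres in the product as drawn.

What remains is the height of the barrier at this one saddle point.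

Each number in a solvent rests on single points at the gas-phase geometries, in electronic energy at B3LYP-D3(BJ)/def2-SVP, and is set against the gas phase; the barrier is counted from the complex of the two partners; up to 0.5 kcal/mol counts as about the same. The calculation gives this step a barrier of 19.7 kcal/mol in the gas phase. In the conductor-like model acetonitrile lowers the barrier by 3.6 kcal/mol and toluene lowers it by 1.8 kcal/mol. In SMD acetonitrile lowers the barrier by 3.7 kcal/mol and toluene lowers it by 1.8 kcal/mol. The conductor-like model and SMD lie within 0.5 kcal/mol of each other in the barrier, for each solvent. Charges are IAO charges. The labelled atoms are C1 and C6 of the ketene and C5 and O3 of the aldehyde group as drawn; C1-C5 and C6-O3 form at them, while C1-C6 and C5-O3 each drop to a single bond. At the transition state the labelled atoms bear 0.22 e less charge, signs aside, than at the reactant end of the path. In every 100 steps computed alike whose labelled atoms bear over 0.10 e less charge, signs aside, at the transition state, acetonitrile in the conductor-like model lowers the barrier in 30, raises it in 35 and leaves it about the same in 35: this step belongs to the 30 with the lower barrier; in SMD acetonitrile lowers this step's barrier.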